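Question: follow the reaction `Cl[C:9]#[N+:7][N-:5]c1ccccc1.C1CC1[N:2]=[CH2:6]>>Cl[C:9]1=[N:7][N:5](c2ccccc2)[CH2:6][N:2]1C1CC1` along its path, from the reactant end to the product end, and state where its transition state lies, how high its barrier stands and how its new bonds form.

Answer: two bonds have to be made, C9-N2 and N5-C6, and none has to be broken. N2-C6 drops to a single bond: it is drawn double in `[CH2:6]=[N:2]C1CC1` and single in `Cl[C:9]1=[N:7][N:5](c2ccccc2)[CH2:6][N:2]1C1CC1`. C9-N7 is drawn triple in `Cl[C:9]#[N+:7][N-:5]c1ccccc1` and double on the product side. N7-N5 is drawn single on both sides. In the first reactant N7 carries a formal positive charge and N5 a formal negative charge; neither atom carries one in the product. C9 bears the chlorine atom, N5 the phenyl group and N2 the cyclopropyl group, while C6 is a methylene end. C9, N7 and N5 come from the first reactant, N2 and C6 from the second. The product holds a new ring of five atoms. Going round it, one meets C9, N7, N5, C6 and N2, with N2 bonded to C9.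

The step drawn here, read from left to right, is a 1,3-dipolar cycloaddition of a nitrile imine to an imine.

What stays open is where the transition state lies, how high the barrier stands and in what sequence C9-N2 and N5-C6 form. Bond orders are Wiberg bond orders in the IAO basis.

Where on the path does the transition state lie? The transition state lies at 14% of the stretch of the path in which the bonds change. On the forming bonds, the two forming bonds have made 15% of their change in bond order at the transition state, on average: by that measure (under 40% early, over 60% late) it is early; where it lies on the way, in per cent of the stretch, is another measure.

What follows is electronic energy at B3LYP-D3(BJ)/def2-SVP in the gas phase, with each barrier counted from the complex of the two partners, wherever nothing else is named. How high does the barrier stand? The calculation gives a barrier that comes to 3.7 kcal/mol in electronic energy above the complex of the two partners at B3LYP-D3(BJ)/def2-SVP in the gas phase. Beside it stands a barrier that comes to 5.4 kcal/mol in electronic energy above the complex of the two partners at ωB97M-V/def2-TZVP//B3LYP-D3(BJ)/def2-SVP in the gas phase.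

The atoms to look at next are C9 and N2, then N5 and C6. 49% into the stretch of the path in which the bonds change, the electronic energy at B3LYP-D3(BJ)/def2-SVP in the gas phase stands at 17.2 kcal/mol below the complex of the two partners; C9-N2 is 1.44 Å long (bond order 0.97), N5-C6 is 2.41 Å long (0.30).

Do C9-N2 and N5-C6 change together or one after the other? Along the path N5-C6 lags behind C9-N2. C9-N2 has made half of its change by 27% of the stretch of the path in which the bonds change, and N5-C6 has made half of its change by 73% of that stretch. The path runs in two stages through a single transition state, with no minimum between them.

The pair to look at now is N5 and C6, with C9 and N2 beside it. 99% into the stretch of the path in which the bonds change, the electronic energy at B3LYP-D3(BJ)/def2-SVP in the gas phase stands at 47.4 kcal/mol below the complex of the two partners; C9-N2 is 1.42 Å long (bond order 1.03), N5-C6 is 1.52 Å long (0.94). From the point at 99% of that stretch the energy has 15.9 kcal/mol yet to fall to the minimum at the product end of the path. The whole path has a -63.3 kcal/mol reaction energy in electronic energy between the minima at the two ends of the path at B3LYP-D3(BJ)/def2-SVP in the gas phase.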